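The account begins at the reactant end of the path, before any bond has started to change. The step as drawn is `COc1ccccc1S[C:1]([O:3][CH2:7][CH:5]=[CH2:6])=[S:8]>>COc1ccccc1S[C:1](=[O:3])[S:8][CH2:6][CH:5]=[CH2:7]`. As drawn, from left to right, this step is a concerted [3,3] rearrangement of an O-allylic thiono compound to the S-allylic thiolo compound. The reactant is `C=CCOC(=S)Sc1ccccc1OC` and the product is `C=CCSC(=O)Sc1ccccc1OC`; the two are isomers, made of the same atoms joined in a different way.

In the reactant, C1 has three neighbours: S8 through a double bond, O3 through a single bond, and a sulfur atom that bears no label, also through a single bond. That unlabelled sulfur links C1 to a benzene ring, and the ring carbon next to the one bearing sulfur carries a methoxy group. O3 is bonded to C7, a methylene carbon. C7 is bonded to C5, which carries one hydrogen, and C5 is joined by a double bond to C6, a terminal methylene carbon. The chain S8, C1, O3, C7, C5, C6 thus runs through six atoms, with S8 and C6 at its two ends.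

In the step, S8-C6 forms and O3-C7 breaks. C1-O3 rises to a double bond, and S8-C1 drops to a single bond. C5-C6 drops to a single bond, and C7-C5 rises to a double bond. In the product, C1 is a carbonyl carbon, doubly bonded to O3 and singly bonded to S8 and to the unlabelled sulfur. S8 now bears C6, a methylene carbon bonded to C5, and C7 has become the terminal methylene carbon. The unlabelled sulfur, with its benzene ring and methoxy group, stays on C1 at both ends of the path. Nothing but hydrogen sits on C7, C5 or C6 beyond the atoms of the chain, in the reactant and in the product alike. At the saddle point the reacting atoms form a ring of six atoms, and the shape of that ring is a boat.

How far a bond has come means the share that it has made of its change in Wiberg bond order between the path's two ends; energies are electronic, at B3LYP-D3(BJ)/def2-SVP, in the gas phase, counted from the minimum at the reactant end of the path. 24.7 kcal/mol is the barrier, -14.0 kcal/mol the reaction energy. The saddle point has S8-C6 at 2.61 Å (bond order 0.29) and O3-C7 at 1.90 Å (bond order 0.43). The 205 steps of its class, computed alike, have a median of 42% for how far the two forming and breaking bonds have come at the saddle point, and eight of ten lie between 40% and 44%; here it is 41% on the mean: this step lies at the lower edge of that span, within a point of its end. Halved at the median of their reaction energies, -11.7 kcal/mol, these steps show a median of 41% at the saddle points of the more downhill half and of 43% in the other half: 2 points apart, the more downhill half the less far along, but step by step the tie is weak (a correlation of +0.47 between reaction energy and progress; under +0.50): in this class the two halves do not part clearly; this step is of the more downhill half. Three classes computed alike, in the order of their median reaction energies, each with that median and with the median of how far the bonds have come at its saddle points: 78 steps of the kind a Diels-Alder reaction with an alkyne as the dienophile: -54.9 kcal/mol, 29%; this step's own class, 205 steps: -11.7 kcal/mol, 42%; 35 steps of the kind a [2+2] cycloreversion of a cyclobutanone to a ketene and an alkene: +22.7 kcal/mol, 52%. In 0 of every 100 steps of this step's class the bond that stands in S8-C6's place is further along at the saddle point than the one in O3-C7's, in 77 the other way round; in 23 the two are level or no call can be made; in this step O3-C7 is the further along. Eight of ten or more of the steps of this step's class keep within 2 points of its median; allow for as much on a next step of the class.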